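`C[C@@H:6]([NH:4]O)[CH:9](N)N`

C6 carries a methyl group, one hydrogen and the hydroxylamino group, bound through N4. Its neighbour C9 carries two amino groups and the hydrogen H9. The reaction as drawn is `C[C@@H:6]([NH:4]O)[CH:9](N)N>>C[CH2:6][C:9](N)(N)[NH:4]O`. H9 and N4 swap places between the two carbons: C9-H9 and C6-N4 break, while C6-H9 and C9-N4 form. At the transition state the reacting atoms form a ring of four atoms.

The forecaster reasoned that the two amino groups on C9 would spread any electron deficiency at that carbon over both nitrogens. H9 should then leave C9 as a hydride-like fragment heading for C6. The lone pair on N4 should next be pushed toward the electron-poor C9. The forecaster expected C6-H9 to form ahead of C9-N4. That staggering should give a path in two stages around one saddle point: hydrogen motion, then nitrogen motion. The transition state should be central, since bond breaking and bond making should balance in this exchange. The forecaster thought the amino groups would make the hydrogen's departure cheaper. It argued that the step would still have to distort two carbons toward five-coordination.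

Now to the path itself, from the reactant end. Unless something else is named, an energy here is an electronic energy at B3LYP-D3(BJ)/def2-SVP in the gas phase, and a barrier is counted from the minimum at the reactant end of the path. The charges are IAO charges and the bond orders are of Wiberg's kind, in the IAO basis. In the calculation, with the eye on H9 and N4, 1% into the stretch of the path in which the bonds change, the electronic energy at B3LYP-D3(BJ)/def2-SVP in the gas phase stands at 33.4 kcal/mol above the minimum at the reactant end of the path; C6-H9 is 1.94 Å long (bond order 0.01), C9-N4 is 2.74 Å long (0.01), C9-H9 is 1.15 Å long (0.87), C6-N4 is 1.83 Å long (0.85).

Where does the transition state lie? The transition state lies at 21% of the stretch of the path in which the bonds change. How far have the four bonds changed at that point? The blind forecast that the transition state would be central holds: the four forming and breaking bonds have made 46% of their change in bond order at the transition state, on average: by that measure (under 40% early, over 60% late) it is central; where it lies on the way, in per cent of the stretch, is another measure.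

How high is that saddle point? The climb comes out as a barrier in electronic energy above the minimum at the reactant end of the path at ωB97M-V/def2-TZVP//B3LYP-D3(BJ)/def2-SVP in the gas phase that comes to 93.4 kcal/mol. Beside it stands a barrier in electronic energy above the minimum at the reactant end of the path at B3LYP-D3(BJ)/def2-SVP in the gas phase that comes to 86.2 kcal/mol. The blind forecast of 42.0 kcal/mol for the barrier in electronic energy above the minimum at the reactant end of the path at B3LYP-D3(BJ)/def2-SVP in the gas phase was 44.2 kcal/mol too low.

Do the bonds change together or one after the other? The blind forecast that C6-H9 would change before C9-N4 along the path holds: along the path C6-H9 changes before C9-N4. For the two new bonds, C6-H9 is half changed at 23% of the stretch of the path in which the bonds change, and C9-N4 is half changed at 73% of that stretch. As for the two bonds that break, along the path C9-H9 changes before C9-N4, and along the path C6-N4 changes before C9-N4. On the shape of the path, the blind forecast that the path would run in two stages does not hold: the path has a single stage.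

The bond to look at now is C9-N4: 100% into the stretch of the path in which the bonds change, the electronic energy at B3LYP-D3(BJ)/def2-SVP in the gas phase stands at 15.7 kcal/mol above the minimum at the reactant end of the path; C6-H9 is 1.10 Å long (bond order 0.94), C9-N4 is 1.78 Å long (0.74), C9-H9 is 2.14 Å long (0.00), C6-N4 is 2.48 Å long (0.01). The point at 100% of that stretch is not the path's end: its energy stands 19.9 kcal/mol above the minimum at the product end of the path. The step comes with a reaction energy of -4.2 kcal/mol in electronic energy between the minima at the two ends of the path at B3LYP-D3(BJ)/def2-SVP in the gas phase.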